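Two small molecules meet here: an allyl amine with a free amino group at the end of its chain, and acetamide with its carbonyl group. The whole step as drawn is `C[C:9](N)=[O:4].C=[CH:5][CH2:6][NH2:7]>>[NH:7]=[CH2:6].C=[CH:5][C:9](C)(N)[OH:4]`. Two bonds form, C5-C9 and H7-O4, and two bonds break, C6-C5 and N7-H7; a hemiaminal that bears a vinyl group and a small imine come out.

In the names used from here on, partner A is `C=[CH:5][CH2:6][NH2:7]`, which bears H7, C5, C6 and N7, and partner B is `C[C:9](N)=[O:4]`, which bears O4 and C9. For the amine and the amide, and for the hemiaminal and the imine, each end of the path is one complex in which the molecules lie side by side.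

The IAO charges on the named atoms, at B3LYP-D3(BJ)/def2-SVP, in e, each at the reactant end of the path, at the transition state and at the product end: C5 -0.14, -0.17, -0.14; C6 -0.13, -0.07, -0.07; N7 -0.54, -0.41, -0.37; H7 0.26, 0.28, 0.32; O4 -0.52, -0.59, -0.56; C9 0.43, 0.38, 0.33.

N7 is the nitrogen of the amino group, bonded to the methylene carbon C6 and to the hydrogen H7, and on the way to the transition state N7 has become more positive by 0.13 e: the largest such shift among the named atoms.

The Wiberg bond orders (IAO basis, at B3LYP-D3(BJ)/def2-SVP) of the bonds that change, again at the reactant end of the path, the transition state and the product end: C5-C9 0.00, 0.67, 0.97; H7-O4 0.04, 0.22, 0.75; C6-C5 1.02, 0.49, 0.00; N7-H7 0.87, 0.67, 0.13; C6-N7 1.01, 1.40, 2.02; C9-O4 1.66, 1.27, 0.98.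

C5 is the inner carbon of the vinyl group and C9 the carbonyl carbon, while H7 travels from the amino nitrogen to the carbonyl oxygen O4; in the computed structure at the transition state C5-C9, which forms, has gone through 69% of its change in bond order, the most among the bonds that form or break, and H7-O4, which forms, through 26%, the least. Over the bonds that form or break (C5-C9, H7-O4, C6-C5 and N7-H7), and not over those that only change their order, the synchronicity at the transition state comes to 0.74; at 1 all of them would have gone through the same share of their change in bond order.

The allyl chain has to give up its methylene end and its amino hydrogen within a ring of six reacting atoms, and to reach its shape at the transition state partner A needs 63.0 kcal/mol of electronic energy and partner B 39.2 kcal/mol at B3LYP-D3(BJ)/def2-SVP in the gas phase: the larger part of the distortion is partner A's. Against that cost the calculation sets an electronic interaction energy of -41.5 kcal/mol between the two distorted partners at the transition state at B3LYP-D3(BJ)/def2-SVP in the gas phase.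

Added up over the changing bonds that end at one atom, the Wiberg orders at the reactant end of the path, at the transition state and at the product end come to: N7 (N7-H7 and C6-N7): 1.88, 2.07, 2.15, at the transition state neither lowest nor highest by as much as 0.10.

For the passage of the vinyl group onto the carbonyl carbon the calculation finds a 70.2 kcal/mol barrier in electronic energy above the separated molecules at ωB97M-V/def2-TZVP//B3LYP-D3(BJ)/def2-SVP in the gas phase.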